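`C/[N:4]=[CH:5]/[C:2](C(F)F)=[CH:1]\[O:6][C:7](C)=O`

How high is the barrier for carrying this acetyl group from oxygen to nitrogen, and how much does that number depend on the calculation?

N4-C7 has to form and O6-C7 has to break in this reaction: `C/[N:4]=[CH:5]/[C:2](C(F)F)=[CH:1]\[O:6][C:7](C)=O>>C[N:4](/[CH:5]=[C:2](/C(F)F)[CH:1]=[O:6])[C:7](C)=O`. The step drawn here, read from left to right, is a 1,5-shift of an acyl group from oxygen to nitrogen.

The reactant is an open chain. N4 carries a methyl group and is double-bonded to C5, a carbon bearing one hydrogen. C5 is joined by a single bond to C2, which carries a difluoromethyl group and is double-bonded to C1. C1 bears one hydrogen and the oxygen O6. O6 holds the acetyl group through C7, the carbonyl carbon of that group, which also bears a methyl group. C7 therefore sits on O6 at one end of the chain, N4 stands at the other end, and C5, C2 and C1 lie between them. Along that chain, N4-C5 drops to a single bond, C5-C2 rises to a double bond, C2-C1 drops to a single bond and C1-O6 rises to a double bond. In the product, N4 is an amide nitrogen bearing the acetyl group beside its methyl group, and C1 with O6 forms an aldehyde group.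

Counted from the reactant at its lowest located minimum: electronic energies, gas phase, geometries from B3LYP-D3(BJ)/def2-SVP throughout. +0.4 kcal/mol: by so much this step's barrier moves from B3LYP-D3(BJ)/def2-SVP, 12.1 kcal/mol, to B3LYP-D3(BJ)/def2-TZVP, 12.5 kcal/mol. Over 146 steps of the class, computed alike, that change has a median of +2.0 kcal/mol; its middle eight tenths run from +0.8 kcal/mol to +2.7 kcal/mol: this step lies under the lower end of that span. For a next step of this class computed alike, add the class's median to its barrier at B3LYP-D3(BJ)/def2-SVP and allow 1.2 kcal/mol either way for the barrier at B3LYP-D3(BJ)/def2-TZVP: eight of ten or more of the counted steps lay inside. This step's own barriers, 12.1 kcal/mol at B3LYP-D3(BJ)/def2-SVP and 12.5 kcal/mol at B3LYP-D3(BJ)/def2-TZVP, differ by 0.4 kcal/mol; with the median added the sum reads 14.1 kcal/mol and misses by 1.6 kcal/mol: outside the allowance; here the barrier at B3LYP-D3(BJ)/def2-SVP taken as it is lies nearer than the sum. The 146 steps counted include this step.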